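Notes to self on the azide plus acrylate step, `N#CC[N:4]=[N+:3]=[N-:6].COC(=O)[CH:7]=[CH2:2]>>COC(=O)[C@@H:7]1[N:4](CC#N)[N:3]=[N:6][CH2:2]1`. Start with what sits where. In `N#CC[N:4]=[N+:3]=[N-:6]` the substituted nitrogen N4 carries a methylene group that bears the cyano group; N3 is the central nitrogen with the formal positive charge, and N6 is the terminal one with the formal negative charge. In `COC(=O)[CH:7]=[CH2:2]` the alkene carbon C7 holds the methyl ester group, while C2 is the bare methylene end.

The product `COC(=O)[C@@H:7]1[N:4](CC#N)[N:3]=[N:6][CH2:2]1` shows the pairing. N4-C7 forms and N6-C2 forms, so the substituted nitrogen ends up next to the ester-bearing carbon. C7-C2 drops to a single bond, and so does N3-N4. A ring closes that holds three nitrogens and two carbons. At the saddle point the reacting atoms form a ring of five atoms, and the ester carbonyl group is s-trans to the reacting C7-C2 double bond.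

How high is the climb to that saddle point, and how does the number depend on the level named beside it? Convention before any number: energies are given in electronic energy at B3LYP-D3(BJ)/def2-SVP in the gas phase, unless something else is named, and a barrier is counted from the separated molecules. The saddle point and the minima on both sides were optimised at that level; every other level is a single point on those geometries.

At the geometry's own level the climb comes out as a 7.8 kcal/mol barrier in electronic energy above the separated molecules at B3LYP-D3(BJ)/def2-SVP in the gas phase. The product side lies at a -28.6 kcal/mol reaction energy in electronic energy between the separate, relaxed molecules of the two sides at B3LYP-D3(BJ)/def2-SVP in the gas phase.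

Same functional name, other basis set: the single points yield a 12.8 kcal/mol barrier in electronic energy above the separated molecules at B3LYP-D3(BJ)/def2-TZVP//B3LYP-D3(BJ)/def2-SVP in the gas phase. As for the shift, set against B3LYP-D3(BJ)/def2-SVP, B3LYP-D3(BJ)/def2-TZVP//B3LYP-D3(BJ)/def2-SVP raises the barrier, counted from the separated molecules, by 5.0 kcal/mol, both in electronic energy in the gas phase. The reaction energy there is a -21.0 kcal/mol reaction energy in electronic energy between the separate, relaxed molecules of the two sides at B3LYP-D3(BJ)/def2-TZVP//B3LYP-D3(BJ)/def2-SVP in the gas phase.

Now the other names in turn. One of them returns a 7.7 kcal/mol barrier in electronic energy above the separated molecules at PBE0-D3(BJ)/def2-SVP//B3LYP-D3(BJ)/def2-SVP in the gas phase, and set against B3LYP-D3(BJ)/def2-SVP, PBE0-D3(BJ)/def2-SVP//B3LYP-D3(BJ)/def2-SVP moves the barrier, counted from the separated molecules, by 0.1 kcal/mol, which counts as about the same, both in electronic energy in the gas phase. Next I have a 12.5 kcal/mol barrier in electronic energy above the separated molecules at ωB97X-D/def2-SVP//B3LYP-D3(BJ)/def2-SVP in the gas phase; set against B3LYP-D3(BJ)/def2-SVP, ωB97X-D/def2-SVP//B3LYP-D3(BJ)/def2-SVP raises the barrier, counted from the separated molecules, by 4.7 kcal/mol, both in electronic energy in the gas phase. The remaining one has an 11.4 kcal/mol barrier in electronic energy above the separated molecules at M06-2X/6-31G(d)//B3LYP-D3(BJ)/def2-SVP in the gas phase. For its shift, set against B3LYP-D3(BJ)/def2-SVP, M06-2X/6-31G(d)//B3LYP-D3(BJ)/def2-SVP raises the barrier, counted from the separated molecules, by 3.6 kcal/mol, both in electronic energy in the gas phase.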